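You begin with the groups that sit on the reacting atoms, and you can read them straight off the drawing: `CC(=O)[N-:6][N+:9](C)=[CH2:5].C[Se][CH:1]=[CH2:4]>>C[Se][C@H:1]1[CH2:5][N:9](C)[N:6](C(C)=O)[CH2:4]1`. The step drawn here, read from left to right, is a 1,3-dipolar cycloaddition of an azomethine imine to an alkene. What is the left-hand molecule? It is a chain of three atoms, with C5, N9 and N6 in that sequence. C5 is a methylene end, doubly bonded to N9. N9 carries a methyl group and a formal positive charge. N6 carries an acetyl group and a formal negative charge. And its partner? That is an alkene with its double bond between C1 and C4. C1 bears one hydrogen and the methylseleno group, and C4 is a methylene end. What do you find on the right? The product is a single neutral molecule with a five-membered ring. Which bonds are new? Two bonds form: C5-C1 and N6-C4. What is gone? Two double bonds: C5-N9 drops to a single bond, and C1-C4 drops to a single bond. The formal charges on N6 and N9 are gone as well. C1 is drawn as a stereocentre in the product, bearing the methylseleno group and one hydrogen.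

Reaction energies are differences between the separate, relaxed molecules of the two sides; both levels are run on one set of geometries, from B3LYP-D3(BJ)/def2-SVP; all energies are electronic energies in the gas phase. From B3LYP-D3(BJ)/def2-SVP to B3LYP-D3(BJ)/def2-TZVP this step's reaction energy goes from -46.0 kcal/mol to -38.3 kcal/mol, a shift of +7.7 kcal/mol. Over 238 counted steps of this class, the shift has a median of +8.8 kcal/mol, eight of ten from +8.0 kcal/mol to +10.1 kcal/mol; this step is among those counted and lies under that span. As to a further step of the class, the reaction energy at B3LYP-D3(BJ)/def2-TZVP is estimated as the one at B3LYP-D3(BJ)/def2-SVP plus 8.8 kcal/mol, usually to within 1.3 kcal/mol, as far as that span reaches from the median; what the margin covers is the shift's spread among the counted steps, not the error of either level. This step by the rule: -46.0 kcal/mol plus 8.8 kcal/mol comes to -37.2 kcal/mol; the calculation at B3LYP-D3(BJ)/def2-TZVP has -38.3 kcal/mol; the difference, 1.1 kcal/mol, is inside the margin; since the margin is the span's longer side, a step beyond the end nearer the median can still lie inside it.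

How often such an estimate holds was counted on some computed cases of the class; for further cases it may hold less often.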